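Which bonds change in this step, and how far does its barrier depend on the calculation behind it?

Begin with the groups around the reacting atoms: a silyl group stands at one end of a chain of three carbons, and a methyl group stands at the other end, as the drawing has it: `C/[CH:7]=[CH:9]\[CH2:1][SiH3:3]>>C[C@@H:7]([CH:9]=[CH2:1])[SiH3:3]`. As drawn, from left to right, this step is a 1,3-silyl shift of an allylsilane.

Take the reactant atom by atom. Si3 carries three hydrogens and has one bond to carbon, the bond to C1. C1 is a methylene carbon, with two hydrogens, and its other neighbour is C9. C9 carries one hydrogen and is joined to C7 by the double bond. C7 carries one hydrogen and the methyl group. Across that double bond, the methyl group and C1 stand cis as drawn.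

Now compare the two drawings and follow the silicon. Si3-C7 forms and Si3-C1 breaks, so the silyl group has changed its carbon, from one end of the three-carbon chain to the other. Two further bonds change in the same step: C1-C9 rises to a double bond and C9-C7 drops to a single bond. The silyl group keeps its three hydrogens, and every carbon keeps the hydrogens it had, so no hydrogen changes place.

In the product, C1 is a methylene end of a new terminal double bond, with silicon gone from it. C7 now bears four different groups: silyl, methyl, hydrogen and the new vinyl group. That makes C7 a stereocentre, drawn with one definite configuration.

Gas phase, electronic energies, barriers from the reactant at its lowest located minimum; the geometries come from B3LYP-D3(BJ)/def2-SVP. 48.6 kcal/mol at M06-2X/def2-TZVP, 49.9 kcal/mol at ωB97M-V/def2-TZVP: this step's barrier moves by +1.3 kcal/mol between the two. The class's own record, 34 steps computed alike: a median move of +1.5 kcal/mol, eight of ten from +1.1 kcal/mol to +1.9 kcal/mol: this step lies inside that span. A next step of this class computed alike: its barrier at M06-2X/def2-TZVP plus the class's median, give or take 0.4 kcal/mol, is what to expect at ωB97M-V/def2-TZVP: it held in eight of ten or more of these steps. Held against this step: the sum, 50.1 kcal/mol, lies 0.2 kcal/mol from the barrier at ωB97M-V/def2-TZVP, 49.9 kcal/mol: inside the allowance.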